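I start with what is drawn. The reactant is `C[C:4]12O[CH:9]1[C:1](C)(CO)[O:8]2`. C4, C9, C1 and O8 make a ring of four atoms. C4 and C9 are also bridged by a second oxygen, which makes a ring of three atoms on the same edge. C4 carries a methyl group and two oxygens. C1 carries a methyl group and a hydroxymethyl group. C9 carries one hydrogen.

The product is `C[C:4](O/[CH:9]=[C:1](/C)CO)=[O:8]`. I compare the two drawings. C4-C9 breaks. C1-O8 breaks. C1-C9 rises to a double bond. C4-O8 rises to a double bond. The bridging oxygen stays where it is and ends as the link between the acetyl carbon and the alkene carbon. The reacting atoms are the four ring atoms.

What would one say from the drawings alone? The forecaster reasoned that loosening C1-O8 would put cationic character on C1, and it reasoned that the two alkyl groups there would stabilise it. It thought that O8 would then push from C4 and expel C9. It expected the electron pair arriving at C9 to collapse onto C1. The forecaster judged the other sequence less attractive, since it would leave a poorly stabilised carbanion at C9. So it expected C1-O8 to go before C4-C9, and it expected one continuous motion with no second stage. The forecaster argued that opening two small rings and making a carbonyl group should release much energy, so the transition state should come early. The forecaster thought that the same factors should keep the barrier moderate.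

Now I walk the path. Two conventions before anything else. For the energies, energies are given in electronic energy at B3LYP-D3(BJ)/def2-SVP in the gas phase, unless something else is named, and a barrier is counted from the minimum at the reactant end of the path. For the bonds, charges are IAO charges and bond orders are Wiberg bond orders in the IAO basis.

I look at the two breaking bonds near the reactant end of the stretch: at 1% of the stretch of the path in which the bonds change the electronic energy at B3LYP-D3(BJ)/def2-SVP in the gas phase is 11.8 kcal/mol above the minimum at the reactant end of the path, with C4-C9 at 1.46 Å (bond order 0.95), C1-O8 at 1.69 Å (0.80).

Next I ask where the top lies. The calculation puts it like this: the transition state comes at 47% of the stretch of the path in which the bonds change. On the position: the blind forecast that the transition state would be early does not hold: judged by how far the bond changes have come, the transition state is central.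

How high is the top? The calculation gives a 36.6 kcal/mol barrier in electronic energy above the minimum at the reactant end of the path at B3LYP-D3(BJ)/def2-SVP in the gas phase. Beside it stands a 40.1 kcal/mol barrier in electronic energy above the minimum at the reactant end of the path at ωB97M-V/def2-TZVP//B3LYP-D3(BJ)/def2-SVP in the gas phase. On the height: the blind forecast of 21.0 kcal/mol for the barrier in electronic energy above the minimum at the reactant end of the path at B3LYP-D3(BJ)/def2-SVP in the gas phase came out 15.6 kcal/mol too low.

Which of the two bonds has come further at the top? The calculation says that at the transition state, C4-C9 is less advanced than C1-O8. I also note the midpoints of each bond. C1-O8 is half changed at 39% of the stretch of the path in which the bonds change. C4-C9 is half changed at 55% of that stretch. On the sequence: the blind forecast that C1-O8 would change before C4-C9 along the path has the numbers leaning in its favour: they put C1-O8 ahead, though not by enough on every measure for a firm call.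

Then the product end. I look again at the same two distances and at the energy there: at 98% of the stretch of the path in which the bonds change the electronic energy at B3LYP-D3(BJ)/def2-SVP in the gas phase is 3.2 kcal/mol above the minimum at the reactant end of the path, with C4-C9 at 2.01 Å (bond order 0.08), C1-O8 at 2.43 Å (0.03).

One question is left, the number of stages. On the shape of the path: the blind forecast that the path would run in one stage holds: the path runs in one stage.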